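`C[C:4](=[O:8])[N-:1][N+:2]#[C:3]c1ccncc1`

The bonds that change are C3-O8, N1-C4, C3-N2 and C4-O8, in this reaction: `C[C:4](=[O:8])[N-:1][N+:2]#[C:3]c1ccncc1>>C[c:4]1[o:8][c:3](-c2ccncc2)[n:2][n:1]1`.

As drawn, from left to right, this step is a ring closure of an N-acyl nitrile imine to a 1,3,4-oxadiazole.

What is the starting molecule? It is neutral overall and carries two formal charges, a negative one on N1 and a positive one on N2. Its backbone is an open chain of five atoms, running O8, C4, N1, N2, C3. The same atoms stand on both sides of the arrow, and no hydrogen moves.

What sits at the two ends of that chain? At one end is an acetyl group on N1: C4 bears a methyl group, is double-bonded to O8 and is single-bonded to N1. O8 has no partner other than C4. At the other end, C3 is triple-bonded to N2 and bears a pyridine ring, attached through the ring carbon opposite the ring nitrogen.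

Which bond is new? C3-O8 forms, and it joins the two ends of the chain. This is the one bond that forms, and none breaks as drawn.

What becomes of the other three bonds? C3-N2 drops from a triple to a double bond. C4-O8 drops to a single bond. N1-C4 rises to a double bond. The formal charges on N1 and N2 are gone from the drawing.

What does the product hold that the reactant lacks? It holds a five-membered ring of two carbons, two nitrogens and one oxygen. O8 now bears two carbons, C3 and C4, and each of these keeps its substituent: the pyridine ring on C3, the methyl group on C4.

Both barriers count from the reactant at its lowest located minimum, at B3LYP-D3(BJ)/def2-SVP in the gas phase, with geometries and harmonic frequencies of that level; in this class one molecule passes through the saddle point. Vibrations keep half a quantum each even at absolute zero: the zero-point energy; its change on the way to the saddle point goes into the barrier. In electronic energy 6.0 kcal/mol, with zero-point energy 5.7 kcal/mol: this reaction's correction comes to -0.3 kcal/mol. Four in five of 97 counted reactions of the class show a correction from -0.5 kcal/mol to -0.3 kcal/mol, median -0.4 kcal/mol. Taking 0.4 kcal/mol off the electronic barrier of each of these reactions gave the one with zero-point energy to within 0.1 kcal/mol in at least four cases in five: the margin to keep. What the median correction gives here, 5.6 kcal/mol, misses the computed 5.7 kcal/mol by 0.1 kcal/mol: inside the margin.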